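I start with the drawing and nothing else. The diene is `[cH:9]1[cH:7][cH:6]o[cH:4]1`, and C4 and C6 are its two carbons next to the ring oxygen. One imine is `N#CC/[N:2]=[CH:1]/c1ccccc1`, the other is `FC(F)(F)/[N:2]=[CH:1]/c1ccccc1`. In both, C1 carries a phenyl group and a hydrogen. N2 carries the group that varies. The step as drawn, for the cyanomethyl member, is `o1[cH:6][cH:7][cH:9][cH:4]1.N#CC/[N:2]=[CH:1]/c1ccccc1>>N#CC[N:2]1[C@H:4]2O[C@H:6]([CH:7]=[CH:9]2)[C@@H:1]1c1ccccc1`.

Two bonds form: C6-C1 and C4-N2. C1-N2, C4-C9 and C6-C7 drop to single bonds, and C7-C9 rises to a double bond. I note where the change sits: on N2, an atom that gains a bond. In the cyanomethyl member a methylene carbon stands between N2 and the cyano group. In the trifluoromethyl member the three fluorines sit on the carbon bound directly to N2.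

The forecaster thought the barrier would hang mainly on how well the group on N2 pulls density out of the carbon-nitrogen double bond. The forecaster expected the cyano group to act only weakly through its methylene spacer. It reasoned that the fluorines would pull far harder with no spacer at all. That should make both C1 and N2 more electrophilic. The forecaster concluded that the trifluoromethyl member would have the lower barrier, and it guessed a size for the gap as well.

Unless the sentence names something else, read every energy as electronic energy at ωB97M-V/def2-TZVP on geometries from B3LYP-D3(BJ)/def2-SVP in the gas phase and every barrier as measured from the separated molecules. On the direction, the blind forecast that the trifluoromethyl member would have the lower barrier holds: the barrier in electronic energy above the separated molecules at ωB97M-V/def2-TZVP//B3LYP-D3(BJ)/def2-SVP in the gas phase for the trifluoromethyl member, 24.3 kcal/mol, is lower than that for the cyanomethyl member, 28.1 kcal/mol. The blind forecast of 3.0 kcal/mol for the gap by which the trifluoromethyl member would lie below the other, both barriers taken in electronic energy above the separated molecules at ωB97M-V/def2-TZVP//B3LYP-D3(BJ)/def2-SVP in the gas phase, came out 0.8 kcal/mol too small, which counts as a hit. In the calculation, the barrier in electronic energy above the separated molecules at ωB97M-V/def2-TZVP//B3LYP-D3(BJ)/def2-SVP in the gas phase of the cyanomethyl member lies 3.8 kcal/mol above that of the trifluoromethyl member.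

Now I look inside the two transition states, each endo with six reacting atoms in its ring. Charges are IAO charges and bond orders are Wiberg bond orders in the IAO basis, at B3LYP-D3(BJ)/def2-SVP. The transition state is central in both members. The two members are about the same in the mean share of their change in bond order that the two forming bonds have made and the charge on C4, all at the transition state.

The group stands on N2. I take the forming bonds C4-N2 and C6-C1 as a pair. At the transition state of the cyanomethyl member, C6-C1 and C4-N2 are about equally far along. C6-C1 is further along than C4-N2 at the transition state of the trifluoromethyl member. How evenly do the bonds change? The synchronicity at the transition state of the trifluoromethyl member, 0.76, is smaller than that at the transition state of the cyanomethyl member, 0.98.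

Next I go to the atom that carries the group. The charge on N2 at the transition state of the cyanomethyl member, -0.32 e, is more positive than that at the transition state of the trifluoromethyl member, -0.40 e. I move one atom along, to the other end of the imine bond, and write down C1 with a charge of -0.02 e at the transition state of the cyanomethyl member and C1 with a charge of 0.00 e at the transition state of the trifluoromethyl member. On the diene side I write down C6 with a charge of 0.03 e at the transition state of the cyanomethyl member and C6 with a charge of 0.05 e at the transition state of the trifluoromethyl member.

Where does the step end? The reaction energy in electronic energy between the separate, relaxed molecules of the two sides at ωB97M-V/def2-TZVP//B3LYP-D3(BJ)/def2-SVP in the gas phase for the cyanomethyl member, -1.9 kcal/mol, is higher than that for the trifluoromethyl member, -3.4 kcal/mol.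

One pair of barriers remains for me to read. The barrier in electronic energy above the separated molecules at B3LYP-D3(BJ)/def2-SVP in the gas phase for the cyanomethyl member, 26.6 kcal/mol, is higher than that for the trifluoromethyl member, 22.9 kcal/mol.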